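`C[N-:2][N+:1]#[C:3]c1ccc([N+](=O)[O-])cc1.Cl[C:8]#[CH:5]`

Two bonds to make, C3-C8 and N2-C5, and the reaction as drawn is `C[N-:2][N+:1]#[C:3]c1ccc([N+](=O)[O-])cc1.Cl[C:8]#[CH:5]>>C[n:2]1[n:1][c:3](-c2ccc([N+](=O)[O-])cc2)[c:8](Cl)[cH:5]1`.

As drawn, from left to right, this step is a 1,3-dipolar cycloaddition of a nitrile imine to an alkyne.

Left side, two molecules. The nitrile imine has a chain of three atoms, N2, N1 and C3: N2 carries the formal minus charge, N1 carries the formal plus charge, and N1 is triple-bonded to C3. N2 also holds a methyl group. C3 holds a benzene ring, and that ring has a nitro group para to C3. The alkyne is chloroethyne, with C8 and C5 joined by the triple bond. C8 holds the chlorine and C5 holds a hydrogen.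

Right side, one molecule: a pyrazole, a five-membered ring with two adjacent nitrogens. Three of the ring atoms come from the nitrile imine and two from the alkyne. Going round, the ring runs N2, N1, C3, C8, C5 and closes back on N2. The formal charges on N1 and N2 are gone here. C3-C8 is a new bond between the carbon holding the nitrophenyl ring and the carbon holding chlorine, so those two groups end up on neighbouring ring atoms. N2-C5 is a new bond between the nitrogen holding the methyl group and the carbon holding the hydrogen. N1 is the one ring atom with no substituent. No atom pair comes apart outright: C3-N1 and C8-C5, both drawn triple on the left, stand as ring bonds on the right.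

The geometries come from B3LYP-D3(BJ)/def2-SVP and stay the same at both levels; all energies are electronic energies in the gas phase; each reaction energy is taken between the separate, relaxed molecules of the two sides. The reaction energy of this step is -114.6 kcal/mol at M06-2X/def2-TZVP, -120.8 kcal/mol at ωB97M-V/def2-TZVP; that is a shift of -6.2 kcal/mol. For this class (384 counted steps), the median shift is -4.0 kcal/mol, with eight of ten between -5.1 kcal/mol and -3.1 kcal/mol; among those counted, this step lies under that span. On a further step of the class, the reaction energy at ωB97M-V/def2-TZVP is estimated as the one at M06-2X/def2-TZVP less 4.0 kcal/mol; the margin is 1.1 kcal/mol (how far the span above reaches from its median); the margin tells how well the one level can stand in for the other in this class, not how accurate either is. This step by the rule: -114.6 kcal/mol less 4.0 kcal/mol comes to -118.6 kcal/mol; the calculation at ωB97M-V/def2-TZVP has -120.8 kcal/mol; 2.2 kcal/mol apart, outside the margin.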